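`O=c1o[cH:7][cH:3][cH:9][c:6]1C(F)(F)F.c1coc([C:1]#[CH:4])n1`

We have two molecules on the board, so let us start with what sits on the reacting atoms. In the ring, C6 carries the trifluoromethyl group and stands next to the carbonyl carbon, and C7 stands next to the ring oxygen. On the alkyne, C1 carries the oxazole ring and C4 carries a hydrogen. The step as drawn is `O=c1o[cH:7][cH:3][cH:9][c:6]1C(F)(F)F.c1coc([C:1]#[CH:4])n1>>O=C1O[C@@H:7]2[CH:3]=[CH:9][C@@:6]1(C(F)(F)F)[CH:4]=[C:1]2c1ncco1`.

The step drawn here, read from left to right, is a Diels-Alder reaction of a 2-pyrone with an alkyne.

Two bonds form, C6-C4 and C7-C1. On the right of the arrow, C9-C3 and C4-C1 are drawn as double bonds.

What would one expect from these structures alone? The forecaster reasoned that both bonds would close in one passage over a single transition state. The forecaster argued, wrongly, that nothing in the structures would stabilise a zwitterion or a radical on the way; in fact allylic delocalisation in the pyrone ring, and conjugation with the carbonyl or the oxazole, could lend such a species some stabilisation. The forecaster reasoned, mistakenly, that the ring carbonyl and the trifluoromethyl group would make C6 the electrophilic end; in this pyrone the electrophilic end of the diene is the far one, C7. From that mistaken premise the forecaster expected C4 to reach toward C6 first, so C6-C4 should change before C7-C1. The forecaster argued that the barrier would carry two costs, a poor partner in the alkyne and the stabilisation that the pyrone ring would give up. The forecaster concluded that bond making and that loss would roughly balance, and that the transition state would sit at the centre of the path.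

Now we walk the path from the reactant end. Barriers are counted from the complex of the two partners; unless something else is named they are given in electronic energy, in the gas phase, at B3LYP-D3(BJ)/def2-SVP. For the bonds, by bond order is meant the Wiberg bond order in the IAO basis.

We mark C6-C4 and C7-C1 on the board: at 1% of the stretch of the path in which the bonds change the electronic energy at B3LYP-D3(BJ)/def2-SVP in the gas phase is 13.1 kcal/mol above the complex of the two partners, with C6-C4 at 2.62 Å (bond order 0.06), C7-C1 at 2.65 Å (0.05).

Where does the transition state lie? The transition state lies at 42% of the stretch of the path in which the bonds change.

How high is that saddle point? The climb comes out as a barrier of 24.9 kcal/mol in electronic energy above the complex of the two partners at ωB97M-V/def2-TZVP//B3LYP-D3(BJ)/def2-SVP in the gas phase. Beside it we write a barrier of 22.8 kcal/mol in electronic energy above the complex of the two partners at B3LYP-D3(BJ)/def2-SVP in the gas phase. The blind forecast of 25.0 kcal/mol for the barrier in electronic energy above the complex of the two partners at B3LYP-D3(BJ)/def2-SVP in the gas phase came out 2.2 kcal/mol too high.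

Now the position of the saddle point: the blind forecast that the transition state would be central does not hold: the two forming bonds have made 33% of their change in bond order at the transition state, on average: by that measure (under 40% early, over 60% late) it is early; where it lies on the way, in per cent of the stretch, is another measure.

How do C6-C4 and C7-C1 share out their change along the path? C6-C4 reaches half of its change at 55% of the stretch of the path in which the bonds change, and C7-C1 reaches half of its change at 52% of that stretch. The blind forecast that C6-C4 would change before C7-C1 along the path stays open: the calculation does not settle it. As for the shape of the passage, the forecast that the path would run in one stage holds: along the path the bonds change in one stage.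

Then we return to the same two pairs of atoms, C6 and C4, C7 and C1: at 51% of the stretch of the path in which the bonds change the electronic energy at B3LYP-D3(BJ)/def2-SVP in the gas phase is 21.4 kcal/mol above the complex of the two partners, with C6-C4 at 2.17 Å (bond order 0.44), C7-C1 at 2.08 Å (0.47).

At 51% of that stretch the path is not yet at its end: the energy there lies 56.0 kcal/mol above the minimum at the product end of the path. The calculation gives a -34.6 kcal/mol reaction energy in electronic energy between the minima at the two ends of the path at B3LYP-D3(BJ)/def2-SVP in the gas phase.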